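`Br[C:7]#[N+:4][O-:2].CC(=O)/[CH:9]=[CH:3]/C(F)(F)F>>CC(=O)[C@@H:9]1[O:2][N:4]=[C:7](Br)[C@H:3]1C(F)(F)F`

`N#C[C:7]#[N+:4][O-:2].CC(=O)/[CH:9]=[CH:3]/C(F)(F)F>>CC(=O)[C@H:9]1[O:2][N:4]=[C:7](C#N)[C@@H:3]1C(F)(F)F`

Taken from left to right as drawn, the one reaction is a 1,3-dipolar cycloaddition of a nitrile oxide to an alkene and so is the other.

The bromo member and the cyano member share one left-hand partner, an open-chain alkene in which C9 and C3 are joined by a double bond, with an acetyl group on C9 and a trifluoromethyl group on C3. The other left-hand partner, in each reaction, is a nitrile oxide: C7 is triple-bonded to N4, and N4 is singly bonded to O2, with a formal positive charge on N4 and a formal negative charge on O2. The right-hand side of each reaction is one molecule, a five-membered ring that runs from O2 through N4, C7, C3 and C9 back to O2. Two bonds form, C7-C3 and O2-C9, and the two formal charges are gone. C3-C9 drops to a single bond, and C7-N4, triple on the left-hand side, is double on the right-hand side. The one group that is changed is a bromine atom in the bromo member and a cyano group in the cyano member. On each side it sits directly on C7, an atom whose bonds change, and on the right-hand side that atom is the ring carbon between N4 and C3.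

The level B3LYP-D3(BJ)/def2-SVP and the gas phase are common to the four reaction energies; two reaction energies within 1.0 kcal/mol of each other are too close to call; otherwise the more negative one is named as the lower; the structures of reactants and products were optimised once, at B3LYP-D3(BJ)/def2-SVP, and their harmonic frequencies come from that level too; a reaction energy is, for both members, the difference between the separate, relaxed molecules of the two sides, left-hand side subtracted from right-hand side; each free energy is that of ideal gases at 1 atm and 298.15 K; two molecules end as one in both reactions: translation and rotation are given up for vibration, a loss of entropy that the free energy counts and the electronic energy does not. The bromo member has a reaction energy of -49.7 kcal/mol in electronic energy, the cyano member one of -41.0 kcal/mol; the two differ by 8.7 kcal/mol, with the bromo member the lower. In free energy the reaction energy of the bromo member is -33.2 kcal/mol and that of the cyano member -25.9 kcal/mol; the two differ by 7.3 kcal/mol, with the bromo member the lower. Run the cyano member's reaction forwards and the bromo member's backwards, on paper: the energy of that exchange is the cyano member's reaction energy less the bromo member's. From electronic energy to free energy, +16.5 kcal/mol is the shift of the bromo member's reaction energy and +15.1 kcal/mol that of the cyano member's; the difference between the two changes by 1.4 kcal/mol, from +8.7 kcal/mol to +7.3 kcal/mol. For 865 pairs from 961 reactions of the class, the median sizes are 17.2 kcal/mol for the shift of a reaction energy and 0.5 kcal/mol for the change of a difference; in eight pairs out of ten the change stays at 1.0 kcal/mol or less; a lower member is named in electronic energy in 624 pairs; in free energy that member stays lower in 553, gives way in none, and the call is too close in 71; this pair is part of that count. For a pair of the class that was not counted, no correction is applied: the difference in electronic energy is taken over in free energy, and eight times out of ten that misses by 1.0 kcal/mol or less; the lower member stays the lower in 553 of 624 pairs that can be ranked; single reaction energies are shifted at least twice as much, 17.2 kcal/mol against 0.5 kcal/mol in the median; whether the harmonic treatment is right in itself, these counts do not say. This pair's own difference changes by 1.4 kcal/mol between the two settings, outside the rule's 1.0 kcal/mol; the bromo member stays the lower member, in electronic energy and in free energy.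

How often such an estimate holds was counted on some computed cases of the class; for further cases it may hold less often.

On the same geometries the more reliable ωB97M-V/def2-TZVP gives electronic reaction energies of -56.5 kcal/mol for the bromo member and -50.4 kcal/mol for the cyano member.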